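Student: How high is the barrier when this amine splits off propane in one go, and what does the transition state look like?

Let us begin with what a forecaster had in hand before any number existed. It saw the drawn reactant `CC(N)CNC(C)C(C)C`, the two products `C[CH-]/[NH+]=C\[C@@H](C)N` and `CCC`, the list of bonds that change, the method and the medium. It saw no energy, no distance and no bond order. The labelled reaction is `CC(N)[CH2:8][NH:2][CH:1](C)[CH:9](C)C>>C[C@@H](N)/[CH:8]=[NH+:2]\[CH-:1]C.C[CH2:9]C`.

Read the structures yourself. C1 carries a methyl group and the isopropyl carbon C9, and it is bonded to N2. On the other side of N2 sits C8, which bears H8. In the step C1-C9 breaks, C8-H8 breaks, and C9-H8 forms, so C9 leaves with its two methyl groups and H8 as propane. What remains is drawn with a double bond between C8 and a positively charged N2, and with a negative formal charge on C1. The reacting atoms C8, N2, C1, C9 and H8 make up a ring of five atoms at the transition state.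

From this picture the forecaster reasoned that a five-membered ring would be an uncomfortable frame for handing a hydrogen from one carbon to another. It thought that the reactant was an ordinary saturated amine with firm bonds, and that the product would be a high-energy dipolar species with nothing around it to support separated charge. The forecaster concluded that the reaction should cost a great deal of energy. It inferred that the transition state should therefore look like the products, and that the hydrogen would already be past the midpoint of its way to C9. The forecaster expected a correspondingly stretched C8-H8 distance and a C9-H8 contact close to bonding. It expected the barrier to lie above that of the familiar hydrogen-transfer fragmentation through a roomier ring.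

Now to the geometry. In the starting minimum the optimised structure has C8-H8 measuring 1.11 Å at the reactant end of the path, and at the saddle point the same bond appears as C8-H8 measuring 1.32 Å at the transition state. The forecast of 1.50 Å for C8-H8 is 0.18 Å longer than the calculated value. The receiving side of the transfer shows C9-H8 measuring 1.47 Å. For this new bond, the forecast of 1.30 Å for C9-H8 is 0.17 Å shorter than the calculated value. The carbon-carbon bond that gives way is found with C1-C9 measuring 2.64 Å.

Distances are one way of asking how far the bonds have come; bond orders are another. A word on definitions: bond orders are Wiberg bond orders in the IAO basis and charges are IAO charges, at B3LYP-D3(BJ)/def2-SVP. By that count, C9-H8 stands at 43% of its change in bond order at the transition state, and C8-H8 stands at 43% of its change in bond order. For the third bond, C1-C9 stands at 67% of its change in bond order. Averaged, the three forming and breaking bonds have made 51% of their change in bond order on average. On the position of the saddle point along the path, the blind forecast that the transition state would be late does not hold: this is a central transition state.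

It is also worth asking what actually moves at the top. The saddle point has a single imaginary frequency of 1159i cm-1. Within that motion, C9-H8 makes up 56% of the stretching of the three forming and breaking bonds in the imaginary mode, and C8-H8 makes up 44% of the stretching of the three forming and breaking bonds in the imaginary mode.

That leaves your question about the height. The convention comes with it: the level is M06-2X/def2-TZVP//B3LYP-D3(BJ)/def2-SVP in the gas phase and the energies are given in electronic energy, unless something else is named; a barrier is counted from the minimum at the reactant end of the path. The two ends of the path are separated by a reaction energy in electronic energy between the minima at the two ends of the path at M06-2X/def2-TZVP//B3LYP-D3(BJ)/def2-SVP in the gas phase that comes to 46.3 kcal/mol. The climb to the saddle point comes out as an 84.0 kcal/mol barrier in electronic energy above the minimum at the reactant end of the path at M06-2X/def2-TZVP//B3LYP-D3(BJ)/def2-SVP in the gas phase. The blind forecast of 78.0 kcal/mol for the barrier in electronic energy above the minimum at the reactant end of the path at M06-2X/def2-TZVP//B3LYP-D3(BJ)/def2-SVP in the gas phase lies 6.0 kcal/mol under the calculated value.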